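Let us look at the ring of six atoms in which the bonds change, and write the reaction out on the board so that we can all see them: `C[C:3]([CH:7]=[CH2:9])=[CH2:5].C[C:1](C)=[CH:4]C(=O)C(F)(F)F>>C[C:3]1=[CH:7][CH2:9][C@H:4](C(=O)C(F)(F)F)[C:1](C)(C)[CH2:5]1`. As drawn, from left to right, this step is a Diels-Alder reaction. Walking round the ring we meet C9, C7, C3, C5, C1 and C4. The molecule `[CH2:9]=[CH:7][C:3](=[CH2:5])C` supplies C5, C3, C7 and C9, with a methyl group on C3. The molecule `C[C:1](C)=[CH:4]C(=O)C(F)(F)F` supplies C1, bearing two methyl groups, and C4, bearing the trifluoroacetyl group. Two bonds form, C9-C4 and C5-C1. C3-C5 and C9-C7 drop to single bonds, C7-C3 rises to a double bond, and C4-C1 drops to a single bond. The saddle point in front of us is exo, with trifluoroacetyl as the reference group, and s-cis.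

How high is this one saddle point? What happens to the number when we change the kind of energy, and what happens when we change the level?

What follows is electronic energy at ωB97M-V/def2-TZVP on geometries from B3LYP-D3(BJ)/def2-SVP in the gas phase, with each barrier counted from the separated molecules, wherever nothing else is named. The calculation gives the step a 20.4 kcal/mol barrier at ωB97M-V/def2-TZVP//B3LYP-D3(BJ)/def2-SVP in the gas phase, in electronic energy, above the separated molecules.

Now we walk through the kinds of energy. Zero-point energy is the vibrational energy that a molecule keeps even in its lowest vibrational state. Once we include it, the step has a 22.1 kcal/mol barrier at ωB97M-V/def2-TZVP//B3LYP-D3(BJ)/def2-SVP in the gas phase, in electronic energy with zero-point energy, above the separated molecules. Enthalpy is next, with a 21.3 kcal/mol barrier at ωB97M-V/def2-TZVP//B3LYP-D3(BJ)/def2-SVP in the gas phase, in enthalpy, above the separated molecules. Free energy comes after that, and we write down a 35.6 kcal/mol barrier at ωB97M-V/def2-TZVP//B3LYP-D3(BJ)/def2-SVP in the gas phase, in free energy (harmonic, 1 atm), above the separated molecules. Treating the low modes differently, we arrive at a 36.3 kcal/mol barrier at ωB97M-V/def2-TZVP//B3LYP-D3(BJ)/def2-SVP in the gas phase, in free energy (low modes after Grimme, 1 atm), above the separated molecules. Then we turn to the standard state, and the board shows a 33.7 kcal/mol barrier at ωB97M-V/def2-TZVP//B3LYP-D3(BJ)/def2-SVP in the gas phase, in free energy (harmonic, 1 M), above the separated molecules. With both choices made together, the step stands at a 34.4 kcal/mol barrier at ωB97M-V/def2-TZVP//B3LYP-D3(BJ)/def2-SVP in the gas phase, in free energy (low modes after Grimme, 1 M), above the separated molecules.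

Next we keep the geometries as they are and change only the level. With the saddle point and the minima on both sides kept as optimised at B3LYP-D3(BJ)/def2-SVP, the barrier in electronic energy above the separated molecules in the gas phase comes to 13.4 kcal/mol at B3LYP-D3(BJ)/def2-SVP, 24.8 kcal/mol at B3LYP/6-31G(d), 17.4 kcal/mol at M06-2X/6-311+G(d,p), 14.9 kcal/mol at PBE0-D3(BJ)/def2-TZVP and 20.4 kcal/mol at ωB97M-V/def2-TZVP. Each of the other levels can now be read against the one that made the geometries. We begin with the oldest entry on our board: in electronic energy in the gas phase, the change from B3LYP-D3(BJ)/def2-SVP to B3LYP/6-31G(d)//B3LYP-D3(BJ)/def2-SVP raises the barrier, counted from the separated molecules, by 11.4 kcal/mol. Next, in electronic energy in the gas phase, the change from B3LYP-D3(BJ)/def2-SVP to M06-2X/6-311+G(d,p)//B3LYP-D3(BJ)/def2-SVP raises the barrier, counted from the separated molecules, by 4.0 kcal/mol. And finally, in electronic energy in the gas phase, the change from B3LYP-D3(BJ)/def2-SVP to PBE0-D3(BJ)/def2-TZVP//B3LYP-D3(BJ)/def2-SVP raises the barrier, counted from the separated molecules, by 1.5 kcal/mol.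

Where does the step lead? The step has a reaction energy of -30.5 kcal/mol at B3LYP-D3(BJ)/def2-SVP in the gas phase, in electronic energy, between the minima at the two ends of the path. The path shows a reaction energy of -34.5 kcal/mol at ωB97M-V/def2-TZVP//B3LYP-D3(BJ)/def2-SVP in the gas phase, in electronic energy, between the minima at the two ends of the path.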